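`N#C[C:8]1=[C:4](c2ccccc2Cl)[C@H:3]2O[C@@H:5]1[CH:9]=[CH:7]2`

The bonds to settle are C3-C7 and C5-C9, in the step drawn as `N#C[C:8]1=[C:4](c2ccccc2Cl)[C@H:3]2O[C@@H:5]1[CH:9]=[CH:7]2>>N#C[c:8]1[c:4](-c2ccccc2Cl)[cH:3]o[cH:5]1.[CH:7]#[CH:9]`.

The step drawn here, read from left to right, is a retro-Diels-Alder loss of an alkyne from a 7-oxanorbornadiene to a furan.

What stands on each side? The reactant is one bicyclic molecule whose bridgehead carbons are C3 and C5, with a single oxygen atom as one of its bridges. Its two carbon bridges are C4-C8 and C9-C7, each drawn as a double bond. The product side holds two molecules. One is a substituted furan, a five-membered ring of four carbons and one oxygen. The other is acetylene, made up of C7 and C9.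

Which bonds are gone? C3-C7 breaks, and C5-C9 breaks in the same step. Those two bonds are what ties C7 and C9 to the rest of the reactant.

Which bonds are new? No pair of atoms is newly joined on the product side; what is new is the order of bonds already present. Written with localised bonds, the furan ring shows this: C3-C4 rises to a double bond and C8-C5 rises to a double bond, while C4-C8 drops to a single bond. In acetylene, C9-C7 rises to a triple bond.

What sits at the reacting atoms? C8 carries the cyano group, and C4 carries the ortho-chlorophenyl group. C3, C5, C7 and C9 each carry one hydrogen atom.

The level is B3LYP-D3(BJ)/def2-SVP in the gas phase, for geometries and harmonic frequencies too; for both reaction energies the reactant side's energy is taken off the product side's: a difference between the separate, relaxed molecules of the two sides; in this class one molecule becomes two. The electronic reaction energy of this step, 19.6 kcal/mol, becomes 15.3 kcal/mol with zero-point energy: the correction amounts to -4.3 kcal/mol. The correction is a change in zero-point energy, the energy that every vibration keeps even at absolute zero: one molecule ends as two, so some vibrations have turned into free motion, and the product side holds less zero-point energy. Over 8,144 computed steps of every class in which one molecule becomes two (up to 24 non-hydrogen atoms), the median of the corrections is -3.8 kcal/mol and four in five fall between -5.0 kcal/mol and -2.4 kcal/mol; for any such step of a class not counted here: take 3.8 kcal/mol off its electronic reaction energy; margin 1.4 kcal/mol. -3.8 kcal/mol is the median correction of 242 counted steps of this one class; four in five of them lie from -4.4 kcal/mol to -3.0 kcal/mol; the step told here stands inside that range. With the class known, take 3.8 kcal/mol off a further step's electronic reaction energy to get the one with zero-point energy, with a margin of 0.8 kcal/mol, as far as that range reaches from the median; the margins told here describe the correction's spread, not the reaction energy's accuracy. On this step the coarser rule gives 15.8 kcal/mol against 15.3 kcal/mol computed: 0.5 kcal/mol apart, inside the coarser rule's margin of 1.4 kcal/mol. The class's rule on this step: 19.6 kcal/mol less 3.8 kcal/mol gives 15.8 kcal/mol, 0.5 kcal/mol from the computed 15.3 kcal/mol, inside the class's margin of 0.8 kcal/mol; the two estimates are equally close.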